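A: What can be said about this barrier before anything is computed for this molecule?

B: Start with what the drawings show. Which structures are we talking about?

A: The reactant is `N[C:2](N[N:8](N)[CH:5]=O)=[O:3]`, an open chain. N8 carries an amino group and the formyl carbon C5, and through its neighbouring nitrogen it is tied to C2, which holds O3 by a double bond. The product is `N[C:2]1([O:3][CH:5]=O)N[N:8]1N`. There C2 sits in a ring of three atoms with N8 and the nitrogen between them, and the formyl group hangs on O3.

B: Then name the bonds.

A: N8-C2 forms and closes the small ring. C5-O3 forms, while N8-C5 breaks, so the formyl group moves from nitrogen to oxygen. C2-O3 drops to a single bond. The four reacting atoms N8, C2, O3 and C5 make a ring of four atoms at the transition state.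

B: Is there a set of related reactions to lean on, and what ties it together?

A: There is one.

The members of the class share this much: N8-C2 and C5-O3 form, N8-C5 breaks, and C2-O3 changes its bond order, from one reactant molecule, in the RGD1 data set, computed anew at B3LYP-D3(BJ)/def2-SVP. Nothing else is shared by rule. The numbers of the class are counted over the 33 reactions of this class from the RGD1 data set that we have computed anew, each with a path of our own that joins its two ends.

B: Before you quote an energy, state the convention.

A: For what follows, the level is ωB97M-V/def2-TZVP//B3LYP-D3(BJ)/def2-SVP in the gas phase and the energies are given in electronic energy, unless something else is named; a barrier is counted from the minimum at the reactant end of the path. The anchor is a median barrier of the class of 67.8 kcal/mol in electronic energy above the minimum at the reactant end of the path. The upper end of the spread is marked by a 90th-percentile barrier of the class of 78.5 kcal/mol.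

B: A median is not this reaction's barrier. What does the card say for our molecule, and how did that turn out?

A: In the end, the class card's estimate of 68.2 kcal/mol for the barrier in electronic energy above the minimum at the reactant end of the path at ωB97M-V/def2-TZVP//B3LYP-D3(BJ)/def2-SVP in the gas phase, made without this reaction, came out 0.7 kcal/mol too high.

B: How good is this way of estimating across the set?

A: The test by leaving out gives a mean absolute error of 6.2 kcal/mol for the card's own estimate of the barrier in electronic energy (the median of the other members), each member left out in turn. As a count, for 15% of the members the left-out estimate lies within two kcal/mol of the calculated barrier.

B: Now the molecule's own numbers. How high is the climb?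

A: The path through the saddle point has a 67.5 kcal/mol barrier in electronic energy above the minimum at the reactant end of the path at ωB97M-V/def2-TZVP//B3LYP-D3(BJ)/def2-SVP in the gas phase. Its two ends are separated by a reaction energy of 38.0 kcal/mol in electronic energy between the minima at the two ends of the path at ωB97M-V/def2-TZVP//B3LYP-D3(BJ)/def2-SVP in the gas phase.

B: Where along the path does the saddle point lie?

A: On that, the saddle point is central.

B: Then the lengths. What does the set offer for the two new bonds?

A: It shows a 90th-percentile N8-C2 length of 1.60 Å at the transition states of the class, and for the other bond a median C5-O3 length of 1.81 Å beside a 10th-percentile C5-O3 length of 1.60 Å.

B: And the estimates for our three bonds?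

A: For the ring closure, the class card's estimate of 1.49 Å for N8-C2 at the transition state, made without this reaction, came out 0.05 Å too short. For the new bond to oxygen, the class card's estimate of 1.82 Å for C5-O3 at the transition state, made without this reaction, came out 0.10 Å too long. For the third bond, the class card's estimate of 1.73 Å for N8-C5 at the transition state, made without this reaction, came out 0.03 Å too long.

B: What are the lengths at this saddle point itself?

A: The optimised structure has N8-C2 at 1.54 Å and C5-O3 at 1.72 Å and N8-C5 at 1.70 Å at the transition state.

B: Which of the two new bonds has come further? Say what you count by.

A: Here by bond order is meant the Wiberg bond order in the IAO basis, at B3LYP-D3(BJ)/def2-SVP. By that count, N8-C2 is further along than C5-O3 at the transition state.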